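`CC(=O)O/[CH:7]=[CH:8]/[O:1][CH2:5]/[CH:2]=[CH:6]\C`

Let us start with the bonds. C7-C6 forms and O1-C5 breaks; those are the two events that the drawn structures demand. Around them, C8-O1 rises to a double bond, C5-C2 rises to a double bond, C7-C8 drops to a single bond and C2-C6 drops to a single bond. We write the reactant as `CC(=O)O/[CH:7]=[CH:8]/[O:1][CH2:5]/[CH:2]=[CH:6]\C` and the product as `CC(=O)O[C@H:7]([C@H:6](C)[CH:2]=[CH2:5])[CH:8]=[O:1]`. In the reactant, O1 links C8 of the acetoxy-bearing alkene to the methylene C5, and C6 carries a methyl group. In the product, C8 and O1 make up an aldehyde, C5 is a terminal methylene, and C7 and C6 are both stereocentres.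

At the saddle point the reacting atoms O1, C5, C2, C6, C7 and C8 form a ring of six atoms, a chair. The saddle point and the minima on both sides were optimised at B3LYP-D3(BJ)/def2-SVP; every other level is a single point on those structures.

What do we want to know? How high is the barrier at the level of the geometries? What does each of the other levels give for the same structures? And how large is each shift against the starting level?

One convention for the board: energies are given in electronic energy at B3LYP-D3(BJ)/def2-SVP in the gas phase, unless something else is named, and a barrier is counted from the reactant at its lowest located minimum. For the climb to the chair we then have a barrier in electronic energy above the reactant at its lowest located minimum at B3LYP-D3(BJ)/def2-SVP in the gas phase that comes to 22.9 kcal/mol.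

Now the other levels, name by name. We write down a barrier in electronic energy above the reactant at its lowest located minimum at M06-2X/def2-TZVP//B3LYP-D3(BJ)/def2-SVP in the gas phase that comes to 29.8 kcal/mol. Next on the board is a barrier in electronic energy above the reactant at its lowest located minimum at PBE0-D3(BJ)/def2-TZVP//B3LYP-D3(BJ)/def2-SVP in the gas phase that comes to 25.5 kcal/mol. Then comes a barrier in electronic energy above the reactant at its lowest located minimum at ωB97X-D/def2-SVP//B3LYP-D3(BJ)/def2-SVP in the gas phase that comes to 30.0 kcal/mol. Beside it we put a barrier in electronic energy above the reactant at its lowest located minimum at ωB97X-D/def2-TZVP//B3LYP-D3(BJ)/def2-SVP in the gas phase that comes to 29.3 kcal/mol.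

The reaction energies get their own corner. Our starting entry is a -17.8 kcal/mol reaction energy in electronic energy between the separate, relaxed molecules of the two sides at B3LYP-D3(BJ)/def2-SVP in the gas phase. Under it we write a -16.8 kcal/mol reaction energy in electronic energy between the separate, relaxed molecules of the two sides at M06-2X/def2-TZVP//B3LYP-D3(BJ)/def2-SVP in the gas phase. The third line is a -17.5 kcal/mol reaction energy in electronic energy between the separate, relaxed molecules of the two sides at PBE0-D3(BJ)/def2-TZVP//B3LYP-D3(BJ)/def2-SVP in the gas phase. The fourth is a -19.9 kcal/mol reaction energy in electronic energy between the separate, relaxed molecules of the two sides at ωB97X-D/def2-SVP//B3LYP-D3(BJ)/def2-SVP in the gas phase. The fifth is a -19.2 kcal/mol reaction energy in electronic energy between the separate, relaxed molecules of the two sides at ωB97X-D/def2-TZVP//B3LYP-D3(BJ)/def2-SVP in the gas phase.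

Finally the shifts, in the same order of levels. In electronic energy in the gas phase, the change from B3LYP-D3(BJ)/def2-SVP to M06-2X/def2-TZVP//B3LYP-D3(BJ)/def2-SVP raises the barrier, counted from the reactant at its lowest located minimum, by 6.9 kcal/mol. In electronic energy in the gas phase, the change from B3LYP-D3(BJ)/def2-SVP to PBE0-D3(BJ)/def2-TZVP//B3LYP-D3(BJ)/def2-SVP raises the barrier, counted from the reactant at its lowest located minimum, by 2.7 kcal/mol. In electronic energy in the gas phase, the change from B3LYP-D3(BJ)/def2-SVP to ωB97X-D/def2-SVP//B3LYP-D3(BJ)/def2-SVP raises the barrier, counted from the reactant at its lowest located minimum, by 7.1 kcal/mol. In electronic energy in the gas phase, the change from B3LYP-D3(BJ)/def2-SVP to ωB97X-D/def2-TZVP//B3LYP-D3(BJ)/def2-SVP raises the barrier, counted from the reactant at its lowest located minimum, by 6.5 kcal/mol.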